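`C=C/[CH:5]=[N+:6](/C)[CH2-:9].COC[C:2]#[CH:7]`

Start with the ring of atoms, and check it atom by atom: at the transition state the reacting atoms form a ring of five, C5, N6, C9, C2 and C7. The reaction as drawn is `C=C/[CH:5]=[N+:6](/C)[CH2-:9].COC[C:2]#[CH:7]>>C=C[C@@H:5]1[N:6](C)[CH2:9][C:2](COC)=[CH:7]1`. Read the left partner with care. C5 carries a vinyl group and one hydrogen and is drawn double-bonded to N6. N6 carries a methyl group and a formal positive charge. C9 is a methylene end with a formal negative charge, bonded to N6. Count its hydrogens: two. In the right partner, C2 carries the methoxymethyl group, C7 carries a hydrogen, and the two are joined by a triple bond. On the product side C5 is joined to C7 and C9 to C2, so a ring closes. C5-C7 forms, and C9-C2 forms. C5-N6 drops to a single bond, and the drawn product has no formal charge on N6 or C9. C7-C2 stands as a double bond in the ring. C7 keeps its hydrogen, and C5 keeps its own. As drawn, from left to right, this step is a 1,3-dipolar cycloaddition of an azomethine ylide to an alkyne.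

The drawing leaves open the energy along the way and the state of each bond. Any claim on those needs its terms stated. The level is B3LYP-D3(BJ)/def2-SVP in the gas phase and the energies are given in electronic energy, unless something else is named; a barrier is counted from the complex of the two partners. Charges are IAO charges and bond orders are Wiberg bond orders in the IAO basis.

What separates C5 from C7, and C9 from C2, at the opening of the stretch in which the bonds change? In the calculation, once 1% of the stretch of the path in which the bonds change lies behind, the electronic energy at B3LYP-D3(BJ)/def2-SVP in the gas phase has come to 1.9 kcal/mol above the complex of the two partners; C5-C7 measures 2.77 Å (bond order 0.07), C9-C2 measures 2.74 Å (0.08). Where, then, does the transition state lie? The transition state comes at 28% of the stretch of the path in which the bonds change. How high does it stand? The calculation finds a barrier in electronic energy above the complex of the two partners at B3LYP-D3(BJ)/def2-SVP in the gas phase that comes to 4.2 kcal/mol, and beside it stands a barrier in electronic energy above the complex of the two partners at ωB97M-V/def2-TZVP//B3LYP-D3(BJ)/def2-SVP in the gas phase that comes to 4.9 kcal/mol. Does a second measure place that transition state early or late? Early or late is judged here by the bond orders: on average the two forming bonds have come 20% of their way at the transition state (early under 40%, late over 60%), which makes it early; the place on the way, in per cent of the stretch, is a second measure. Along the path the bonds change in one stage.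

What are C5-C7 and C9-C2 worth near the close of the stretch, in length and in bond order? On the computed path, once 97% of the stretch of the path in which the bonds change lies behind, the electronic energy at B3LYP-D3(BJ)/def2-SVP in the gas phase has come to 54.6 kcal/mol below the complex of the two partners; C5-C7 measures 1.63 Å (bond order 0.93), C9-C2 measures 1.57 Å (0.96). By the calculation, the point at 97% of that stretch is not the path's end: its energy stands 17.6 kcal/mol above the minimum at the product end of the path. The calculation gives a reaction energy of -72.2 kcal/mol in electronic energy between the minima at the two ends of the path at B3LYP-D3(BJ)/def2-SVP in the gas phase.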